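The frontier orbital energies of the two partners open this case, drawn as `C[C:8]#[C:9]C.Brc1ccc([S:4][OH:6])cc1>>C/[CH:8]=[C:9](\C)[S@:4](c1ccc(Br)cc1)=[O:6]`. As drawn, from left to right, this step is a syn addition of a sulfenic acid to an alkyne over five centres, giving the vinyl sulfoxide. Partner A is `C[C:8]#[C:9]C`, which bears C8 and C9, and partner B is `[OH:6][S:4]c1ccc(Br)cc1`, which bears H6, S4 and O6. For partner A, the calculation places the HOMO of partner A at -6.8 eV at B3LYP-D3(BJ)/def2-SVP and the LUMO of partner A at 1.5 eV at B3LYP-D3(BJ)/def2-SVP. Partner B has the HOMO of partner B at -6.0 eV at B3LYP-D3(BJ)/def2-SVP and the LUMO of partner B at -0.9 eV at B3LYP-D3(BJ)/def2-SVP. Which of the two pairings of filled and empty orbitals is the closer one? The gap from the HOMO of partner B to the LUMO of partner A at B3LYP-D3(BJ)/def2-SVP, 7.5 eV, is larger than the gap from the HOMO of partner A to the LUMO of partner B at B3LYP-D3(BJ)/def2-SVP, 5.9 eV.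

The drawn structures state what has to happen. H6 must leave O6 and attach to C8, while S4 attaches to C9. Thus C8-H6 and C9-S4 form and O6-H6 breaks, and the triple bond C8-C9 and the single bond S4-O6 each appear as a double bond in the product. Each alkyne carbon carries a methyl group, and S4 carries a bromophenyl ring. Two questions stay open from the drawing. Does the hydrogen move in a separate stage from the sulfur attachment, and how far has each bond come at the transition state?

The optimised structure has lengths of 1.37 Å for C8-H6 and 2.46 Å for C9-S4 and 1.23 Å for O6-H6 at the transition state. For scale, the path starts with O6-H6 at 0.98 Å at the reactant end of the path, and its other end has C8-H6 at 1.10 Å at the product end of the path and C9-S4 at 1.84 Å. Charges are IAO charges and bond orders are Wiberg bond orders in the IAO basis, at B3LYP-D3(BJ)/def2-SVP. Measured in that way, C8-H6 has covered 44% of the way to its product bond order at the transition state; C9-S4 has covered 38% of the way to its product bond order; O6-H6 has covered 45% of the way to its product bond order. O6-H6 and C8-H6 are about equally far along at the transition state, and along the path O6-H6 and C8-H6 change together. Along the path the bonds change in one stage, and the transition state is central.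

Does charge actually pass between the partners? In the calculation, partner B has given up 0.05 e of charge at the transition state, and partner A has taken up 0.05 e of charge at the transition state. On the sulfur, the path runs from a charge of 0.41 e on S4 at the reactant end of the path to a charge of 0.62 e on S4 at the transition state.

What does it cost to bring both molecules into shape? Unless something else is named, an energy here is an electronic energy at M06-2X/def2-TZVP on geometries from B3LYP-D3(BJ)/def2-SVP in the gas phase, and a barrier is counted from the separated molecules. The electronic distortion energy of partner A at B3LYP-D3(BJ)/def2-SVP in the gas phase, 18.8 kcal/mol, is smaller than that of partner B, 26.8 kcal/mol. Opposite that cost stands an electronic interaction energy of -35.6 kcal/mol between the two distorted partners at the transition state at B3LYP-D3(BJ)/def2-SVP in the gas phase.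

How high is the step, and where does it end? The calculation gives a 17.5 kcal/mol barrier at M06-2X/def2-TZVP//B3LYP-D3(BJ)/def2-SVP in the gas phase, in electronic energy, above the separated molecules. The vinyl sulfoxide is reached with a reaction energy of -23.2 kcal/mol at M06-2X/def2-TZVP//B3LYP-D3(BJ)/def2-SVP in the gas phase, in electronic energy, between the separate, relaxed molecules of the two sides.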